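`c1ccc(O[CH2:2][C:7][Cl:1])cc1`

Let us look at what sits on the two reacting carbons. C7 carries the chlorine Cl1, and its one other neighbour is C2. C2 carries H2, a second hydrogen and the oxygen of the phenoxy group. On the board we have `c1ccc(O[CH2:2][C:7][Cl:1])cc1>>c1ccc(O/[CH:2]=[CH:7]\[Cl:1])cc1`. As drawn, from left to right, this step is a 1,2-shift of hydrogen in a singlet carbene. Reading the two sides against each other, H2-C7 forms, H2-C2 breaks, and C2-C7 rises to a double bond. The phenoxy group stays on C2 and the chlorine stays on C7 in the drawing.

What happens to the two bonds to H2 as the atom travels between the carbons, and how long are they at the transition state? The calculation has H2-C2 measuring 1.11 Å at the reactant end of the path, and then 1.44 Å for H2-C7 and 1.25 Å for H2-C2 at the transition state. The charges are IAO charges and the bond orders are of Wiberg's kind, in the IAO basis, at B3LYP-D3(BJ)/def2-SVP. How far has each of these bonds come in those terms? H2-C7 has covered 34% of the way to its product bond order at the transition state, and H2-C2 has covered 38% of the way to its product bond order. At the transition state, H2-C2 and H2-C7 are about equally far along, and the computed path has a synchronicity of 0.95 at the transition state.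

What about the carbon-carbon bond and the bond to chlorine? The optimised geometry carries a bond order of 1.35 for C2-C7 at the transition state and a bond order of 1.14 for Cl1-C7. Where does the charge go as H2 travels? The two carbons open with -0.07 e on C2 at the reactant end of the path and -0.17 e on C7. Next come 0.02 e on C2 at the transition state and -0.27 e on C7.

Where does the transition state lie between reactant and product? On average the two forming and breaking bonds stand at 36% of their change in bond order. The transition state is early, and the path runs in one stage.

How high is the climb, and where does the step end? Barriers are counted from the reactant at its lowest located minimum; unless something else is named they are given in free energy (harmonic, 1 M), in the gas phase, at ωB97M-V/def2-TZVP//B3LYP-D3(BJ)/def2-SVP. The calculation gives a barrier in free energy (harmonic, 1 M) above the reactant at its lowest located minimum at ωB97M-V/def2-TZVP//B3LYP-D3(BJ)/def2-SVP in the gas phase that comes to 4.8 kcal/mol. The step ends with a reaction energy of -57.0 kcal/mol in free energy (harmonic, 1 M) between the separate, relaxed molecules of the two sides at ωB97M-V/def2-TZVP//B3LYP-D3(BJ)/def2-SVP in the gas phase.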